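Start with what the drawing shows. One reactant, `N=[C:7]=[CH2:2]`, is a small cumulated chain: the methylene carbon C2 is double-bonded to C7, and C7 is double-bonded to a nitrogen that carries one hydrogen. The other reactant, `[H]/N=[C:6](\CC)[O:4]C`, is built around C6, which bears an ethyl group, an imine nitrogen and the methoxy oxygen O4. The product is the single molecule `[H]/N=[C:7](\[O:4]C)[CH2:2]/[C:6](CC)=N/[H]`. In it the methoxy group sits on C7, and C2 is a methylene bridge between C7 and C6. Reading the two sides against each other, C2-C6 forms, C7-O4 forms, and C6-O4 breaks. C2-C7 drops to a single bond. Both carbon-nitrogen double bonds are drawn the same on both sides, and no hydrogen changes its place. The four reacting atoms C2, C6, O4 and C7 make a ring of four atoms at the transition state.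

What would one expect from the structures alone? The forecaster reasoned that C2 is the nucleophilic end of the cumulated chain and that C6 is the electrophilic centre of its partner. It reasoned that C7 is electrophilic too, but that O4 would be only a weak nucleophile. The forecaster thought that these paired polarities should keep the barrier within reach, though it expected a tight ring with several bonds changing at once to be costly. The forecaster concluded that C2-C6 would be further along than C7-O4 at the saddle point, and that C2-C6 should be the shorter contact of the two.

The energies are electronic energies at B3LYP-D3/TZVP in the gas phase, each side as the set optimised it, each molecule on its own: the energies and the saddle point come from the RGD1 data set, which assigned the saddle point to this reaction with a trained classifier and reports no path followed from it at a DFT level. Ours are the bond orders (Wiberg, IAO basis) and the IAO charges, at B3LYP-D3(BJ)/def2-SVP on the set's geometries.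

How long are the three contacts in the ring? The optimised saddle point has 2.11 Å for C2-C6 and 1.61 Å for C7-O4 and 1.64 Å for C6-O4 at the transition state. The guess that C2-C6 would be shorter than C7-O4 did not hold. On the carbon-carbon contact, the forecast of 2.05 Å for C2-C6 came out 0.06 Å too short, which counts as a hit. For the oxygen's new partner the result is plain: the forecast of 2.15 Å for C7-O4 came out 0.54 Å too long. The oxygen sits between its two carbons, and C7-O4 at the transition state, 1.61 Å, and C6-O4, 1.64 Å, are about the same.

How far has each bond come? In bond order, C2-C6 stands at 40% of its change in bond order at the transition state, and C7-O4 stands at 60% of its change in bond order. For the bond to be given up, C6-O4 stands at 44% of its change in bond order. The blind forecast that C2-C6 would be further along than C7-O4 at the transition state has the numbers leaning against it: they put C7-O4 ahead, though not by enough on every measure for a firm call. Overall, on average the three forming and breaking bonds stand at 48% of their change in bond order at the transition state, and this is a central transition state.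

Now the energies. The calculation finds a barrier above the separate reactants that comes to 56.7 kcal/mol. As to the height, the blind forecast of 28.0 kcal/mol for the barrier came out 28.7 kcal/mol too low. The two sides compare with a reaction energy of -27.4 kcal/mol. The way back has a reverse barrier of 84.1 kcal/mol above the product.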